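Bonds to account for in `C[C:5](=[O:6])[N:1](C)[SiH2:4]c1cc(F)cc(F)c1>>C/[C:5]([O:6][SiH2:4]c1cc(F)cc(F)c1)=[N:1]\C`: Si4-O6 has to be made and Si4-N1 has to be broken. As drawn, from left to right, this step is a 1,3-shift of a silyl group from nitrogen to oxygen.

Left side, an amide with silicon on its nitrogen. C5 is the carbonyl carbon: it carries a methyl group, is double-bonded to O6, and has its remaining bond to N1. N1 has three single bonds, to C5, to a methyl group of its own and to Si4. Si4 has four neighbours: N1, two hydrogens and one carbon of a phenyl ring, and that ring has fluorine on both positions meta to the silicon.

Right side, a silyl imidate. O6 has two single bonds, one to C5 and one to Si4. Si4 has O6 as its fourth neighbour, next to the two hydrogens and the ring carbon. N1 has two neighbours, C5 and its methyl group. C5-O6 drops to a single bond, and N1-C5 rises to a double bond. As drawn, the methyl group on C5 and the methyl group on N1 stand on the same side of that double bond. The two sides are isomers: the same atoms, connected differently. The two atoms that trade Si4, N1 and O6, are both attached to C5.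

Reaction energies are differences between the reactant and the product, each at its lowest located minimum; the comparison is of electronic energies in the gas phase; the two levels differ in how the energy is computed, not in the structures: the geometries are those of B3LYP-D3(BJ)/def2-SVP. For this step the calculation gives a reaction energy of 4.6 kcal/mol at B3LYP/def2-SVP and of 5.6 kcal/mol at B3LYP-D3(BJ)/def2-SVP: a shift of +1.0 kcal/mol. For this class (201 counted steps), the shift has its median at +1.9 kcal/mol; +1.0 kcal/mol to +3.6 kcal/mol holds eight of ten; this step is among those counted and lies at the lower end of that span. For a further step in this class, its reaction energy at B3LYP/def2-SVP plus 1.9 kcal/mol stands for the one at B3LYP-D3(BJ)/def2-SVP, give or take 1.7 kcal/mol, as far as that span reaches from the median; that margin is on the change of level alone; 1.7 kcal/mol of margin on a median of 1.9 kcal/mol is more than half: what carries to a further step is the direction of the shift more than its size. On this step: 4.6 kcal/mol plus 1.9 kcal/mol gives 6.5 kcal/mol, against 5.6 kcal/mol at B3LYP-D3(BJ)/def2-SVP; the difference, 0.9 kcal/mol, is inside the margin; if the 1.9 kcal/mol is left out, the gap comes to 1.0 kcal/mol.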